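I begin with what the forecaster could see. It had the drawn structures, the list of bonds that change, and the method. It had no number from any calculation. I put myself in the same chair and look at the reaction: `C[C@H:7]([CH:8]=O)[CH2:5][NH2:2]>>C[CH:7]=[CH2:5].O=[CH:8][NH2:2]`.

I read the reactant, `C[C@H:7]([CH:8]=O)[CH2:5][NH2:2]`. C7 carries a methyl group, the formyl carbon C8 and the methylene carbon C5. C5 carries the amino nitrogen N2. I read the products next. One is `C[CH:7]=[CH2:5]`, where C7 and C5 share a double bond. The other is `O=[CH:8][NH2:2]`, where N2 sits on C8. I commit to the bookkeeping. N2-C8 forms. C7-C8 breaks. C5-N2 breaks. C7-C5 rises to a double bond. The reacting atoms N2, C5, C7 and C8 make a ring of four atoms at the transition state.

Now the forecaster's reasoning, kept apart from mine. The forecaster judged a four-centre exchange of sigma bonds to be an unfavourable arrangement, one that should carry a very high barrier. It reasoned that two things would soften this. The nitrogen lone pair could attack the carbonyl carbon, the forecaster thought, and the formyl group should be a reasonably good group to hand over. The forecaster argued that cleaving the bond from C5 to a neutral amine inside so small a ring would remain costly, and that the barrier should therefore stay high.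

On geometry, the forecaster expected the nitrogen attack on C8 to have come a long way. It reasoned that the new bond should be only a little longer than a normal single bond. The bond from C7 to C8 was expected to be only moderately stretched, since the forecaster pictured the acyl carbon as being handed over. The forecaster weighed a nearly made new bond and one strongly stretched breaking bond against one partly stretched breaking bond, and it concluded that the transition state would be central.

That is the forecast. I turn to the calculation.

The energies are electronic energies at B3LYP-D3/TZVP in the gas phase, each side as the set optimised it, each molecule on its own: the energies and the saddle point come from the RGD1 data set, which assigned the saddle point to this reaction with a trained classifier and reports no path followed from it at a DFT level. Ours are the bond orders (Wiberg, IAO basis) and the IAO charges, at B3LYP-D3(BJ)/def2-SVP on the set's geometries.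

I take the geometry of the four-atom ring, bond by bond. For the forming bond, the saddle point has N2-C8 measuring 1.55 Å at the transition state. The forecast of 1.55 Å for N2-C8 came out exactly right, which counts as a hit. I move on to the carbon-carbon bond that breaks. The optimised structure shows C7-C8 measuring 1.86 Å. On this second length, the forecast of 1.75 Å for C7-C8 came out 0.11 Å too short, which counts as a hit. The third side of the ring completes the set, with C5-N2 measuring 2.00 Å.

Lengths are one measure. Bond orders are the other, and I want them for the same ring. The analysis assigns an N2-C8 bond order of 0.83 and a C7-C8 bond order of 0.53. For the two breaking bonds side by side, the bond order of C5-N2 at the transition state, 0.45, is smaller than that of C7-C8, 0.53. The fourth side, the one that becomes the alkene, has a C7-C5 bond order of 1.28 at the transition state.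

How far has each bond come, as a share of its own change? I note that N2-C8 has made 67% of its change in bond order, and C7-C8 has made 46% of its change in bond order. At the transition state, N2-C8 is further along than C7-C8. For the carbon-nitrogen bond that breaks, C5-N2 has made 57% of its change in bond order at the transition state. Over the set, the three forming and breaking bonds have made 57% of their change in bond order on average. Where the saddle point stands between the two sides is the next question: the blind forecast that the transition state would be central holds: this is a central transition state.

Only the energies remain. I take the balance of the two sides before the heights. Reactant and products differ by a reaction energy of 1.2 kcal/mol. The way back has a 57.7 kcal/mol reverse barrier above the separate products. In the forward direction the calculation finds a barrier of 58.9 kcal/mol above the reactant. As for the height, the blind forecast of 75.0 kcal/mol for the barrier came out 16.1 kcal/mol too high.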